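`C1C[N+:1]([O-:8])=[CH:9]C1.C[CH:4]=[O:6]`

I have to make two bonds, C9-O6 and O8-C4, and nothing is drawn as breaking outright. Here is the reaction as drawn: `C1C[N+:1]([O-:8])=[CH:9]C1.C[CH:4]=[O:6]>>C[C@@H:4]1[O:8][N:1]2CCC[C@H:9]2[O:6]1`. As drawn, from left to right, this step is a 1,3-dipolar cycloaddition of a nitrone to a carbonyl group.

I take the partners one at a time. In `C1C[N+:1]([O-:8])=[CH:9]C1` the ring holds five atoms. N1 is bonded to O8 and double-bonded to C9. C9 carries one hydrogen. C9-N1 drops to a single bond. N1 is the middle atom of the three-atom unit O8, N1, C9, and the ends of that unit are O8 and C9.

In `C[CH:4]=[O:6]` C4 carries the methyl group, one hydrogen and a double bond to O6. O6-C4 drops to a single bond. This partner brings two atoms, C4 and O6. The labels fix the pairing: O8 goes to C4, and O6 goes to C9.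

Now I walk round the atoms: N1 to C9, C9 to O6, O6 to C4, C4 to O8, O8 back to N1. That closes a ring of five atoms. In `C[C@@H:4]1[O:8][N:1]2CCC[C@H:9]2[O:6]1` this new ring shares C9-N1 with the old ring. C4 stands between O6 and O8, joined to each by a single bond. C9 stands between N1 and O6. The methyl group stays on C4. The transition state has the exo shape.

Now I want numbers along the path. Energies are given in electronic energy at B3LYP-D3(BJ)/def2-SVP in the gas phase, unless something else is named, and a barrier is counted from the complex of the two partners. Charges are IAO charges and bond orders are Wiberg bond orders in the IAO basis. Along the path the bonds change in one stage.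

How long are C9-O6 and O8-C4 on the climb, and how high is the energy there? At 49% of the stretch of the path in which the bonds change the electronic energy at B3LYP-D3(BJ)/def2-SVP in the gas phase is 10.5 kcal/mol above the complex of the two partners, with C9-O6 at 2.11 Å (bond order 0.22), O8-C4 at 1.94 Å (0.37).

Where does the transition state lie? The transition state lies at 61% of the stretch of the path in which the bonds change.

How high does it stand? The climb comes out as a barrier of 12.3 kcal/mol in electronic energy above the complex of the two partners at B3LYP-D3(BJ)/def2-SVP in the gas phase. Beside it stands a barrier of 10.6 kcal/mol in electronic energy above the complex of the two partners at ωB97M-V/def2-TZVP//B3LYP-D3(BJ)/def2-SVP in the gas phase.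

How far have the bond changes come at that saddle point? Judged by how far the bond changes have come at the transition state, 47% on average (under 40% early, over 60% late), the transition state is central; the per cent of the stretch says where it lies on the way, which is another measure.

And on the product side of the saddle point, what do C9-O6 and O8-C4 show? At 75% of the stretch of the path in which the bonds change the electronic energy at B3LYP-D3(BJ)/def2-SVP in the gas phase is 9.3 kcal/mol above the complex of the two partners, with C9-O6 at 1.82 Å (bond order 0.55), O8-C4 at 1.65 Å (0.70). At 75% of that stretch the path is not yet at its end: the energy there lies 17.1 kcal/mol above the minimum at the product end of the path. The calculation gives a -7.8 kcal/mol reaction energy in electronic energy between the minima at the two ends of the path at B3LYP-D3(BJ)/def2-SVP in the gas phase.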